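What can be trusted before any number appears? Only the structures, so they come here: `CS/[CH:2]=[CH:4]/[CH:3]=[CH2:9].C[C:5](C(=O)C(F)(F)F)=[CH2:1]>>CS[C@H:2]1[CH:4]=[CH:3][CH2:9][C@:5](C)(C(=O)C(F)(F)F)[CH2:1]1`. In the sulfur-bearing molecule, C2 carries the methylthio group and stands at one end of a four-carbon chain running through C4 and C3 to C9, a methylene end. In the other molecule, C5 carries a methyl group and the trifluoroacetyl group, and its partner in the double bond, C1, is a methylene end.

As drawn, from left to right, this step is a Diels-Alder reaction.

Two bonds form, C9-C5 and C2-C1, and the product holds a six-membered ring. C3-C4 rises to a double bond. C9-C3 drops to a single bond, C4-C2 drops to a single bond, and C5-C1 drops to a single bond. The saddle point in question is exo, with the carbonyl of the trifluoroacetyl group s-cis to the C5-C1 double bond.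

How high is the barrier? That question is empty until three things are named: which kind of energy, which zero, which treatment of the vibrations. The setting, unless another is named: electronic energy, ωB97M-V/def2-TZVP//B3LYP-D3(BJ)/def2-SVP, the gas phase, with a barrier measured from the separated molecules. For this saddle point the calculation finds a 17.3 kcal/mol barrier above the separated molecules, in electronic energy at ωB97M-V/def2-TZVP//B3LYP-D3(BJ)/def2-SVP in the gas phase.

A sceptic asks next what a bare electronic energy leaves out. The next kind of energy brings a 19.3 kcal/mol barrier above the separated molecules, in electronic energy with zero-point energy at ωB97M-V/def2-TZVP//B3LYP-D3(BJ)/def2-SVP in the gas phase. Enthalpy comes after that, with an 18.4 kcal/mol barrier above the separated molecules, in enthalpy at ωB97M-V/def2-TZVP//B3LYP-D3(BJ)/def2-SVP in the gas phase. What does free energy say? Here the calculation arrives at a 33.4 kcal/mol barrier above the separated molecules, in free energy (harmonic, 1 atm) at ωB97M-V/def2-TZVP//B3LYP-D3(BJ)/def2-SVP in the gas phase.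

Soft vibrations call for their own scrutiny. The treatment after Grimme gives each vibration an entropy between that of a harmonic oscillator and that of a free rotor, closer to the rotor the softer the vibration, while zero-point energy and enthalpy stay harmonic. That treatment yields a 34.0 kcal/mol barrier above the separated molecules, in free energy (low modes after Grimme, 1 atm) at ωB97M-V/def2-TZVP//B3LYP-D3(BJ)/def2-SVP in the gas phase.

The standard state also has to be named. Its other choice brings a 31.5 kcal/mol barrier above the separated molecules, in free energy (harmonic, 1 M) at ωB97M-V/def2-TZVP//B3LYP-D3(BJ)/def2-SVP in the gas phase. Beside it stands a 32.1 kcal/mol barrier above the separated molecules, in free energy (low modes after Grimme, 1 M) at ωB97M-V/def2-TZVP//B3LYP-D3(BJ)/def2-SVP in the gas phase.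

All of these count from the separated molecules. What happens when the count starts from the complex that the two partners form? The same saddle point then has a 20.0 kcal/mol barrier above the complex of the two partners, in electronic energy at ωB97M-V/def2-TZVP//B3LYP-D3(BJ)/def2-SVP in the gas phase. In free energy, that zero gives a 22.5 kcal/mol barrier above the complex of the two partners, in free energy (harmonic, 1 atm) at ωB97M-V/def2-TZVP//B3LYP-D3(BJ)/def2-SVP in the gas phase.

How far apart do the two zeros lie? Counted from the complex of the two partners the barrier in electronic energy at B3LYP-D3(BJ)/def2-SVP in the gas phase is 6.2 kcal/mol higher than counted from the separated molecules. Keep basis-set superposition in mind: with a double-zeta basis, partners that sit close use each other's basis functions, so the complex and the saddle point both come out a few kcal/mol too low relative to the separated molecules.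

Where does the step lead?

The path shows a -32.6 kcal/mol reaction energy between the minima at the two ends of the path, in electronic energy at B3LYP-D3(BJ)/def2-SVP in the gas phase.

The step has a -38.3 kcal/mol reaction energy between the minima at the two ends of the path, in electronic energy at ωB97M-V/def2-TZVP//B3LYP-D3(BJ)/def2-SVP in the gas phase.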